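`COC(N=[C:2]=[N:8]C)OC.[O:1]=[CH:4][OH:3]`

The bonds to be made are N8-H3 and C2-O1, and the bond to be broken is O3-H3: `COC(N=[C:2]=[N:8]C)OC.[O:1]=[CH:4][OH:3]>>COC(/N=[C:2](/[NH:8]C)[O:1][CH:4]=[O:3])OC`. The step drawn here, read from left to right, is an addition of a carboxylic acid to a carbodiimide over a ring of six, giving the O-acylisourea. On the left stands a carbodiimide whose central carbon, C2, is doubly bonded to two nitrogens. One of them, N8, carries a methyl group; the other carries a carbon bearing one hydrogen and two methoxy groups. The acid is formic acid: C4 bears one hydrogen, a double bond to O1 and a single bond to O3, and O3 carries H3. On the product side H3 has passed from O3 to N8: the new N8-H3 bond forms and O3-H3 is lost. N8 now holds a methyl group, the former H3 and C2. The new bond C2-O1 joins the acid's former carbonyl oxygen to the central carbon. N8-C2 drops to a single bond, O1-C4 drops to a single bond, and C4-O3 rises to a double bond. In the product C2 has three neighbours: N8, O1 and the nitrogen that carries the dimethoxy-substituted carbon, to which C2 is doubly bonded. O1 links C2 to a formyl group made up of C4, its hydrogen and O3. Reaction energies are differences between the separate, relaxed molecules of the two sides; both levels are run on one set of geometries, from B3LYP-D3(BJ)/def2-SVP; all energies are electronic energies in the gas phase. The reaction energy of this step is -20.5 kcal/mol at B3LYP-D3(BJ)/def2-SVP, -18.4 kcal/mol at ωB97M-V/def2-TZVP: a shift of +2.1 kcal/mol. Within the class, over 71 counted steps, the median shift is +2.2 kcal/mol, with eight of ten between +1.9 kcal/mol and +3.1 kcal/mol; this step is not among those counted; it lies inside that span. On a further step of the class, the estimate of the reaction energy at ωB97M-V/def2-TZVP is the value at B3LYP-D3(BJ)/def2-SVP plus 2.2 kcal/mol; 0.9 kcal/mol is the margin, that span's farthest reach from its median; it is the shift's spread that the margin measures: how near either level comes to the true value is another matter. On this step: -20.5 kcal/mol plus 2.2 kcal/mol gives -18.3 kcal/mol, where ωB97M-V/def2-TZVP gives -18.4 kcal/mol, 0.1 kcal/mol away, inside the margin; without the median shift the two values lie 2.1 kcal/mol apart.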